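`C[C:2](O)=[O:3].[H]/N=[CH:8]\C`

C2-C8 and O3-H8 have to be made and C8-H8 has to be broken in `C[C:2](O)=[O:3].[H]/N=[CH:8]\C>>[H]/N=[C:8](\C)[C:2](C)(O)[OH:3]`. A class here gathers steps in which the same bonds change; in this step a carbon-carbon bond forms, a hydrogen-oxygen bond forms, a carbon-hydrogen bond breaks and a carbon-oxygen double bond becomes a single bond; its fellow members are steps that start from two molecules, from a public data set, recomputed here. The class takes in which changing bonds share an atom and leaves out all else in a structure; in size the members go up to 10 non-hydrogen atoms. One molecule is acetic acid. Its carboxyl carbon C2 bears a methyl group and a hydroxyl group and is double-bonded to the carbonyl oxygen O3. The other molecule is the imine of acetaldehyde, with one hydrogen on its nitrogen. Its imine carbon C8 bears a methyl group and the hydrogen H8 and is double-bonded to that nitrogen. The new carbon-carbon bond joins the carboxyl carbon of the acid to the imine carbon, and H8 passes from C8 to the carbonyl oxygen O3. C2-O3 drops to a single bond. At the saddle point C2, C8, H8 and O3 form a ring of four atoms. In the product C2 bears two hydroxyl groups, one of them new and holding H8, besides its methyl group and the bond to C8. C8 bears C2 where H8 stood, beside its methyl group and the double bond to nitrogen. In this class two molecules meet at the saddle point; its barriers here are measured from the separated molecules, at B3LYP-D3(BJ)/def2-SVP, gas phase, on that level's own geometries and harmonic frequencies. Vibrations keep half a quantum each even at absolute zero: the zero-point energy; its change on the way to the saddle point goes into the barrier. For this step the calculation gives 73.9 kcal/mol in electronic energy and 71.4 kcal/mol with zero-point energy: its correction is -2.5 kcal/mol. The class is counted over 86 steps: their median correction is -2.0 kcal/mol, and four in five of them fall between -2.9 kcal/mol and -1.0 kcal/mol; the step told here lies inside that range. Taking 2.0 kcal/mol off the electronic barrier of each of these steps gave the one with zero-point energy to within 1.0 kcal/mol in at least four cases in five: the margin to keep. 73.9 kcal/mol less 2.0 kcal/mol leaves 71.9 kcal/mol; computed: 71.4 kcal/mol; the gap, 0.5 kcal/mol, lies inside the margin.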